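Start with what sits on the reacting atoms. The alkene `[CH2:4]=[C:9](C)C` has a bare methylene end, C4, and an inner carbon, C9, that carries two methyl groups. The allene `C=[C:6]=[CH:8][CH:7](C)N` has its central carbon C6 joined to C8, and C8 is joined to C7. That carbon C7 bears a methyl group, an amino group and the hydrogen H7. In the product `C=C(/C=C(/C)N)C(C)(C)C` this hydrogen has moved across to the other molecule.

The bookkeeping is short. C7-H7 breaks and C4-H7 forms, which moves the hydrogen onto the methylene end. C9-C6 forms, and C9 then carries four carbon substituents. C9-C4 drops to a single bond, C6-C8 drops to a single bond, and C7-C8 rises to a double bond. The six reacting atoms form a ring of six atoms at the transition state.

What would one expect from the drawings alone? The forecaster reasoned that neither partner is activated for this kind of hydrogen transfer, so that the barrier should get no polar help. It thought that the amino group on C7 would loosen the bond to H7, and that the allene would profit from turning into a conjugated diene. Against that, the forecaster judged the making of a quaternary carbon at C9 to be costly. On the sequence, the forecaster pictured the carbon-carbon bond as the one to change before the bond from C7 to the hydrogen gives way. The transition state was expected to be central, and the whole change should run in one stage.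

Two conventions are needed for the walk along the path. For the energies, what follows is electronic energy at B3LYP-D3(BJ)/def2-SVP in the gas phase wherever nothing else is named, with each barrier counted from the complex of the two partners. For the bonds, the bond orders are of Wiberg's kind, in the IAO basis and the charges are IAO charges.

The place to look at the reactant end is the hydrogen between its two carbons, and the gap between C9 and C6: at 1% of the stretch of the path in which the bonds change the electronic energy at B3LYP-D3(BJ)/def2-SVP in the gas phase is 14.2 kcal/mol above the complex of the two partners, with C4-H7 at 1.88 Å (bond order 0.06), C9-C6 at 2.96 Å (0.02), C7-H7 at 1.10 Å (0.84).

Next comes the top of the path. Where does it lie? The transition state comes at 43% of the stretch of the path in which the bonds change. The calculation finds there a barrier in electronic energy above the complex of the two partners at B3LYP-D3(BJ)/def2-SVP in the gas phase that comes to 33.6 kcal/mol. A single-point energy on the same geometry gives a barrier in electronic energy above the complex of the two partners at ωB97M-V/def2-TZVP//B3LYP-D3(BJ)/def2-SVP in the gas phase that comes to 41.2 kcal/mol. As to the height, the blind forecast of 34.0 kcal/mol for the barrier in electronic energy above the complex of the two partners at B3LYP-D3(BJ)/def2-SVP in the gas phase was 0.4 kcal/mol too high, which counts as a hit. The blind forecast that the transition state would be central holds: judged by how far the bond changes have come, the transition state is central.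

What is the state of the three bonds at that saddle point? At the transition state, C4-H7 is further along than C9-C6, and C7-H7 is further along than C9-C6 at the transition state. Now the sequence over the whole path. The blind forecast that C9-C6 would change before C7-H7 along the path has the numbers leaning against it: they put C7-H7 ahead, though not by enough on every measure for a firm call.

Beyond the top, the thing to watch is the carbon-carbon distance, with the hydrogen now at its new carbon: at 76% of the stretch of the path in which the bonds change the electronic energy at B3LYP-D3(BJ)/def2-SVP in the gas phase is 9.0 kcal/mol above the complex of the two partners, with C4-H7 at 1.10 Å (bond order 0.89), C9-C6 at 2.16 Å (0.69), C7-H7 at 1.91 Å (0.05).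

One question remains, whether the path pauses anywhere between its two ends. The blind forecast that the path would run in one stage holds: the path has a single stage.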